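Read from the drawing `C[CH:5](C)[N+:1](C)(C)/C=[C-:4]/N>>C[CH:5](C)/[C:4](N)=C\[N:1](C)C`, the reacting atoms carry an isopropyl group on a positively charged nitrogen and an amino group on a negatively charged carbon. A class here gathers steps in which the same bonds change; in this step a carbon-carbon bond forms and a carbon-nitrogen bond breaks; its fellow members are steps that start from one molecule, from a public data set, recomputed here. For the class it counts which bonds change and which of them share an atom, nothing else in the molecule; no member has more than 10 non-hydrogen atoms. In the reactant, N1 bears four carbon substituents: two methyl groups, the isopropyl group through its methine carbon C5, and a vinyl carbon with one hydrogen. That vinyl carbon is double-bonded to C4, which holds the amino group and the formal negative charge and has no hydrogen. N1 and C4 share no bond; the vinyl carbon stands between them. The formal positive charge on N1 and the formal negative charge on C4 balance, and the molecule is neutral overall. C5 bears one hydrogen and two methyl groups besides its bond to N1. The bond C5-N1 breaks, and the new bond C5-C4 forms. In the product, C4 bears the isopropyl group beside the amino group and carries no formal charge, and N1 is an uncharged amine nitrogen with three carbon substituents, the two methyl groups and the vinyl carbon. Both barriers count from the minimum at the reactant end of the path, at B3LYP-D3(BJ)/def2-SVP, with geometries and harmonic frequencies of that level, as an ideal gas at 298.15 K and 1 atm; in this class one molecule passes through the saddle point. To the electronic barrier are added the changes in zero-point energy and thermal enthalpy and the entropy term, which is minus the temperature times the change in entropy. The electronic barrier of this step, 30.6 kcal/mol, becomes 27.3 kcal/mol in free energy: the correction amounts to -3.3 kcal/mol. One molecule keeps its translation and nearly all its rotation: the entropy term alone comes to -0.8 kcal/mol. 135 steps counted for the class: a median correction of -1.6 kcal/mol, four in five between -3.1 kcal/mol and -0.2 kcal/mol; this step's correction lies under that range. An estimate for a further step of the class: its electronic barrier with 1.6 kcal/mol taken off, give or take 1.5 kcal/mol; at least four counted steps in five bear that out. Applied here the rule yields 29.0 kcal/mol, the calculation 27.3 kcal/mol; that leaves 1.7 kcal/mol, which is outside the margin. B3LYP-D3(BJ)/def2-SVP puts this step's electronic barrier too low: on the same geometries ωB97M-V/def2-TZVP gives 38.9 kcal/mol.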